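`CN(C)C(=O)[C@@H:9](C)[C:1](=O)[N:5]=[N+:2]=[N-:3]`

A: Start with the groups. C1 carries the carbonyl oxygen and the azide chain N5, N2, N3. Its other neighbour is C9, which bears a hydrogen, a methyl group and the dimethylamide group.

B: And the change as drawn?

A: Here it is: `CN(C)C(=O)[C@@H:9](C)[C:1](=O)[N:5]=[N+:2]=[N-:3]>>CN(C)C(=O)[C@@H:9](C)[N:5]=[C:1]=O.[N:2]#[N:3]`

B: Which bonds change?

A: C9-C1 breaks and C9-N5 forms, so C9 moves from C1 to N5. N5-N2 breaks, and N2 and N3 leave as dinitrogen. C1-N5 rises to a double bond, and N2-N3 to a triple bond.

A: The step drawn here, read from left to right, is a Curtius rearrangement.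

B: What would one expect for the climb from the structures alone?

A: The forecaster reasoned that the azide would have to bend and partly lose dinitrogen before C9 gained much bonding to N5. It expected a substituted migrating carbon to lower the barrier somewhat. The forecaster thought the dimethylamide group would penalize the migration slightly.

B: And the energy of the whole step?

A: The forecaster expected a strong release of energy. It reasoned that the azide unit was high in energy and that dinitrogen was exceptionally stable.

B: Then which number do we compare first?

A: Let us fix the terms: the level is ωB97M-V/def2-TZVP//B3LYP-D3(BJ)/def2-SVP in the gas phase and the energies are given in electronic energy, unless something else is named; a barrier is counted from the reactant at its lowest located minimum. For this saddle point, the calculation gives a barrier of 27.8 kcal/mol in electronic energy above the reactant at its lowest located minimum at ωB97M-V/def2-TZVP//B3LYP-D3(BJ)/def2-SVP in the gas phase. The blind forecast of 27.0 kcal/mol for the barrier in electronic energy above the reactant at its lowest located minimum at ωB97M-V/def2-TZVP//B3LYP-D3(BJ)/def2-SVP in the gas phase was 0.8 kcal/mol too low, which counts as a hit.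

B: What happens on the same geometries at other levels?

A: With the saddle point and the minima on both sides kept as optimised at B3LYP-D3(BJ)/def2-SVP, the barrier in electronic energy above the reactant at its lowest located minimum in the gas phase comes to 34.7 kcal/mol at B3LYP-D3(BJ)/def2-SVP, 30.1 kcal/mol at B3LYP-D3(BJ)/6-31G(d), 31.6 kcal/mol at M06-2X/def2-TZVP, 39.9 kcal/mol at PBE0-D3(BJ)/def2-SVP and 27.8 kcal/mol at ωB97M-V/def2-TZVP.

B: And each shift against the level of the geometry itself?

A: Going from B3LYP-D3(BJ)/def2-SVP to B3LYP-D3(BJ)/6-31G(d)//B3LYP-D3(BJ)/def2-SVP, in electronic energy in the gas phase, lowers the barrier, counted from the reactant at its lowest located minimum, by 4.6 kcal/mol. Next, going from B3LYP-D3(BJ)/def2-SVP to M06-2X/def2-TZVP//B3LYP-D3(BJ)/def2-SVP, in electronic energy in the gas phase, lowers the barrier, counted from the reactant at its lowest located minimum, by 3.1 kcal/mol. Then, going from B3LYP-D3(BJ)/def2-SVP to PBE0-D3(BJ)/def2-SVP//B3LYP-D3(BJ)/def2-SVP, in electronic energy in the gas phase, raises the barrier, counted from the reactant at its lowest located minimum, by 5.2 kcal/mol.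

B: Where does the step lead?

A: To the isocyanate `C[C@@H](N=C=O)C(=O)N(C)C` and dinitrogen `N#N`. The step comes with a -55.0 kcal/mol reaction energy in electronic energy between the minima at the two ends of the path at ωB97M-V/def2-TZVP//B3LYP-D3(BJ)/def2-SVP in the gas phase. Beside it stands a -47.7 kcal/mol reaction energy in electronic energy between the minima at the two ends of the path at B3LYP-D3(BJ)/def2-SVP in the gas phase.

B: And for the products apart?

A: There the figure is a -54.5 kcal/mol reaction energy in electronic energy between the separate, relaxed molecules of the two sides at ωB97M-V/def2-TZVP//B3LYP-D3(BJ)/def2-SVP in the gas phase. On the energy of the whole step, the blind forecast of -41.0 kcal/mol for the reaction energy in electronic energy between the separate, relaxed molecules of the two sides at ωB97M-V/def2-TZVP//B3LYP-D3(BJ)/def2-SVP in the gas phase was 13.5 kcal/mol too high.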